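At first sight the forecaster pictured the step as a carbon group migrating from one carbon to its neighbour. The drawn structures set the scene. In the reactant `C=[C:2]=[C:4]([C-:9]=[NH2+:3])[C:8](=C)N`, C8 bears an amino group and a terminal methylene and is bonded to C4, the substituted carbon of an allene unit. C4 also carries C9, which is drawn with a negative formal charge and a double bond to N3, itself drawn with a positive formal charge. In the product `C=[C:2]=[C:4]=[C:9]([C:8](=C)N)[NH2:3]`, C8 is attached to C9, N3 is a neutral amino group, and three cumulated double bonds run along the chain through C2 and C4 to C9. C9-C8 forms and C8-C4 breaks. C9-N3 drops to a single bond, and C9-C4 rises to a double bond. The atoms C4, C8 and C9 make up the three-membered ring of the transition state.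

The forecaster reasoned that the charge-separated reactant should lie high in energy, whereas the neutral product would profit from conjugation of the nitrogen lone pair into the cumulene. It therefore expected a strongly downhill step. The forecaster pictured a bridged arrangement in which the migrating carbon would be partly bonded to both origin and terminus, and it thought that the group's own pi system would help to keep the bridge intact. The forecaster argued that the amino group on the migrating carbon should slightly resist the attack of the carbanion, but it judged that the relief of charge separation would outweigh this. Because the reactant was thought to be so much less stable than the product, the transition state was expected to be early. The breaking bond should then be only slightly stretched, while the forming bond should still be long. The forecaster expected the barrier to be on the low side for a carbon migration, since it assumed a large driving force and a bridge that could be reached easily from the three-carbon unit already present.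

How long are the two bonds of the bridge at the saddle point? The calculation gives 1.72 Å for C9-C8 and 1.68 Å for C8-C4 at the transition state. As end points of these two bonds it gives a C8-C4 distance of 1.50 Å at the reactant end of the path and a C9-C8 distance of 1.49 Å at the product end of the path.

How far has each bond changed? A word on terms comes with the answer: by bond order is meant the Wiberg bond order in the IAO basis, by charge the IAO charge, at B3LYP-D3(BJ)/def2-SVP. For the bridge the calculation gives a bond order of 0.57 for C9-C8 at the transition state and a bond order of 0.60 for C8-C4. The bonds around the bridge show a bond order of 1.31 for C9-N3, a bond order of 1.32 for C9-C4 and a bond order of 1.82 for C4-C2. Counted as progress, C9-C8 has covered 54% of the way to its product bond order, and C8-C4 has covered 38% of the way to its product bond order. On average the two forming and breaking bonds stand at 46% of their change in bond order. As for the course of the path, along the path the bonds change in one stage.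

Where does the charge sit on the way to the bridge? For the migration terminus the calculation gives a charge of -0.18 e on C9 at the reactant end of the path and a charge of -0.07 e on C9 at the transition state. For the migrating carbon it gives a charge of 0.11 e on C8 at the reactant end of the path and a charge of 0.17 e on C8 at the transition state.

How high is the climb, and what does the step release? The energies need a convention: unless something else is named, an energy here is an electronic energy at ωB97M-V/def2-TZVP on geometries from B3LYP-D3(BJ)/def2-SVP in the gas phase, and a barrier is counted from the minimum at the reactant end of the path. The calculation gives a reaction energy of -23.3 kcal/mol in electronic energy between the minima at the two ends of the path at ωB97M-V/def2-TZVP//B3LYP-D3(BJ)/def2-SVP in the gas phase. The climb comes out as a 40.3 kcal/mol barrier in electronic energy above the minimum at the reactant end of the path at ωB97M-V/def2-TZVP//B3LYP-D3(BJ)/def2-SVP in the gas phase.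

The items of the forecast can now be taken one by one. On the forming bond: the blind forecast of 2.05 Å for C9-C8 at the transition state came out 0.33 Å too long. On the breaking bond: the forecast of 1.78 Å for C8-C4 came out 0.10 Å too long, which counts as a hit. On the position of the saddle point along the path: the blind forecast that the transition state would be early does not hold: the saddle point is central. On the barrier: the blind forecast of 18.0 kcal/mol for the barrier in electronic energy above the minimum at the reactant end of the path at ωB97M-V/def2-TZVP//B3LYP-D3(BJ)/def2-SVP in the gas phase came out 22.3 kcal/mol too low.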